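`Cl[C:8](=[CH2:3])[CH:4]=[O:9].C[C:6](c1ccccc1)=[CH2:5]`

Bonds to make here are C3-C5 and O9-C6, and the reaction as drawn is `Cl[C:8](=[CH2:3])[CH:4]=[O:9].C[C:6](c1ccccc1)=[CH2:5]>>C[C@@:6]1(c2ccccc2)[O:9][CH:4]=[C:8](Cl)[CH2:3][CH2:5]1`. C3 is the methylene end on the aldehyde partner, next to the carbon that carries the chlorine. C5 is the methylene end of the other alkene. O9 is the aldehyde oxygen, and C6 is the carbon with the methyl and phenyl groups. Nothing has to break outright. C3-C8 drops to a single bond, C4-O9 drops to a single bond, and C5-C6 drops to a single bond. C8-C4 rises to a double bond. The product ring has six members, running C6, O9, C4, C8, C3, C5, and the chlorine stays on C8.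

As drawn, from left to right, this step is a hetero-Diels-Alder reaction of a heterodiene with an alkene.

The saddle point and the minima on both sides were optimised at B3LYP-D3(BJ)/def2-SVP, in the gas phase. Every other level below is a single point on those geometries. At the saddle point the reacting atoms form a ring of six atoms, and the shape is endo, with methyl as the reference group.

Open questions for later me: how high is the barrier at the geometry's own level? What do B3LYP-D3(BJ)/6-31G(d) and B3LYP/6-31G(d) give as single points? How far does each of those lie from the geometry's own number?

For everything below, energies are given in electronic energy at B3LYP-D3(BJ)/def2-SVP in the gas phase and a barrier is counted from the separated molecules, unless something else is named. Start at the geometry's own level, where the calculation gives a barrier of 10.1 kcal/mol at B3LYP-D3(BJ)/def2-SVP in the gas phase, in electronic energy, above the separated molecules. Next in line is the change of basis set, with a barrier of 9.6 kcal/mol at B3LYP-D3(BJ)/6-31G(d)//B3LYP-D3(BJ)/def2-SVP in the gas phase, in electronic energy, above the separated molecules. The remaining level, on that same basis set, yields a barrier of 18.0 kcal/mol at B3LYP/6-31G(d)//B3LYP-D3(BJ)/def2-SVP in the gas phase, in electronic energy, above the separated molecules.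

Now the reaction energies, in the same order of levels. The geometry's own level comes to a reaction energy of -33.3 kcal/mol at B3LYP-D3(BJ)/def2-SVP in the gas phase, in electronic energy, between the separate, relaxed molecules of the two sides. The first single point has a reaction energy of -33.1 kcal/mol at B3LYP-D3(BJ)/6-31G(d)//B3LYP-D3(BJ)/def2-SVP in the gas phase, in electronic energy, between the separate, relaxed molecules of the two sides. The second one has a reaction energy of -24.2 kcal/mol at B3LYP/6-31G(d)//B3LYP-D3(BJ)/def2-SVP in the gas phase, in electronic energy, between the separate, relaxed molecules of the two sides.

Back to the barrier, and to the last question, level by level. With B3LYP-D3(BJ)/def2-SVP as the reference, B3LYP-D3(BJ)/6-31G(d)//B3LYP-D3(BJ)/def2-SVP moves the barrier, counted from the separated molecules, by no more than 0.5 kcal/mol, in electronic energy in the gas phase: the two values count as about the same. And for the remaining level, with B3LYP-D3(BJ)/def2-SVP as the reference, B3LYP/6-31G(d)//B3LYP-D3(BJ)/def2-SVP gives a barrier, counted from the separated molecules, that is 7.9 kcal/mol higher, in electronic energy in the gas phase. Outside that comparison, ωB97M-V/def2-TZVP, which benchmarks usually find more accurate, gives this step a barrier of 19.2 kcal/mol and a reaction energy of -34.2 kcal/mol on the same geometries.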